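Look at what sits on the two reacting silicon atoms in `Cl[Si:7]Cl.CCC[SiH:5](C)C>>CCC[Si:5](C)(C)[SiH:7](Cl)Cl`. On the left, Si7 carries two chlorine atoms and nothing else. Its partner, Si5, carries two methyl groups, a propyl chain and H5. On the right, Si5 keeps its three carbon groups and is now bonded to Si7, and H5 has moved onto Si7, which still holds both chlorine atoms. So you can read three bond changes off the drawing: Si7-Si5 forms, Si7-H5 forms, and Si5-H5 breaks.

The step drawn here, read from left to right, is an insertion of a silylene into the Si-H bond of a hydrosilane.

How high is the barrier of this step? And when you quote "the barrier", which number do you mean? One and the same saddle point can carry several correct values, so let us go through them in turn, one kind of energy after the next.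

The setting, unless another is named: electronic energy, ωB97M-V/def2-TZVP//B3LYP-D3(BJ)/def2-SVP, the gas phase, with a barrier measured from the separated molecules.

Start from the bare electronic energy, where the calculation finds a 12.4 kcal/mol barrier at ωB97M-V/def2-TZVP//B3LYP-D3(BJ)/def2-SVP in the gas phase, in electronic energy, above the separated molecules. What happens with zero-point energy included? The step then has a 13.0 kcal/mol barrier at ωB97M-V/def2-TZVP//B3LYP-D3(BJ)/def2-SVP in the gas phase, in electronic energy with zero-point energy, above the separated molecules. Going from electronic energy to electronic energy with zero-point energy at B3LYP-D3(BJ)/def2-SVP in the gas phase moves the barrier, counted from the separated molecules, by 0.6 kcal/mol: the two values count as about the same.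

And enthalpy? Here the saddle point stands at a 12.6 kcal/mol barrier at ωB97M-V/def2-TZVP//B3LYP-D3(BJ)/def2-SVP in the gas phase, in enthalpy, above the separated molecules. Going from electronic energy to enthalpy at B3LYP-D3(BJ)/def2-SVP in the gas phase moves the barrier, counted from the separated molecules, by 0.2 kcal/mol: the two values count as about the same.

Now comes the quantity you will meet most often. It is the one that enters a rate equation: the reversible work needed, at fixed temperature and pressure, to bring the starting molecules to the saddle point.

What does the harmonic treatment give? You get a 25.2 kcal/mol barrier at ωB97M-V/def2-TZVP//B3LYP-D3(BJ)/def2-SVP in the gas phase, in free energy (harmonic, 1 atm), above the separated molecules. Going from electronic energy to free energy (harmonic, 1 atm) at B3LYP-D3(BJ)/def2-SVP in the gas phase raises the barrier, counted from the separated molecules, by 12.8 kcal/mol.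

What about the low modes? With their treatment after Grimme, the calculation arrives at a 26.0 kcal/mol barrier at ωB97M-V/def2-TZVP//B3LYP-D3(BJ)/def2-SVP in the gas phase, in free energy (low modes after Grimme, 1 atm), above the separated molecules. Going from electronic energy to free energy (low modes after Grimme, 1 atm) at B3LYP-D3(BJ)/def2-SVP in the gas phase raises the barrier, counted from the separated molecules, by 13.6 kcal/mol.

One choice remains, the standard state. Take the harmonic treatment again and you find a 23.3 kcal/mol barrier at ωB97M-V/def2-TZVP//B3LYP-D3(BJ)/def2-SVP in the gas phase, in free energy (harmonic, 1 M), above the separated molecules. Going from electronic energy to free energy (harmonic, 1 M) at B3LYP-D3(BJ)/def2-SVP in the gas phase raises the barrier, counted from the separated molecules, by 10.9 kcal/mol. The Grimme treatment of the low modes gives a 24.1 kcal/mol barrier at ωB97M-V/def2-TZVP//B3LYP-D3(BJ)/def2-SVP in the gas phase, in free energy (low modes after Grimme, 1 M), above the separated molecules. Going from electronic energy to free energy (low modes after Grimme, 1 M) at B3LYP-D3(BJ)/def2-SVP in the gas phase raises the barrier, counted from the separated molecules, by 11.7 kcal/mol.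

Finally, where does the step lead?

The step shows a -26.2 kcal/mol reaction energy at ωB97M-V/def2-TZVP//B3LYP-D3(BJ)/def2-SVP in the gas phase, in electronic energy, between the minima at the two ends of the path. It also shows a -24.9 kcal/mol reaction energy at B3LYP-D3(BJ)/def2-SVP in the gas phase, in electronic energy, between the minima at the two ends of the path.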